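In `C[c:6]1[cH:2][cH:1]c(=O)o[cH:8]1.CC(C)(C)[C:4]#[CH:7]>>CC(C)(C)[C:4]1=[CH:7][C@H:8]2OC(=O)[C@@H:1]1[CH:2]=[C:6]2C`, a tert-butyl group sits on C4 of the alkyne and a hydrogen on C7, while a methyl group sits on C6 of the six-membered ring. In the same ring, C8 is bonded to the ring oxygen and C1 to the carbonyl carbon. Two bonds form, C1-C4 and C8-C7, and C2-C6 rises to a double bond, while C4-C7 drops from a triple to a double bond and C1-C2 and C6-C8 drop to single bonds. As drawn, from left to right, this step is a Diels-Alder reaction of a 2-pyrone with an alkyne.

The forecaster reasoned that the two partners would offer no good electronic match, because a tert-butyl group would neither withdraw nor strongly donate electron density. It expected the ring to give up some delocalization across the lactone in the transition state, at a cost to the barrier. Exchanging pi bonds for two new sigma bonds and one new pi bond should release energy. The forecaster judged that loss of the ring's stabilization and the cost of forming the bridged bicyclic lactone would offset part of that gain.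

For the energies below, unless something else is named, an energy here is an electronic energy at ωB97M-V/def2-TZVP on geometries from B3LYP-D3(BJ)/def2-SVP in the gas phase, and a barrier is counted from the separated molecules. The calculation finds a 23.2 kcal/mol barrier in electronic energy above the separated molecules at ωB97M-V/def2-TZVP//B3LYP-D3(BJ)/def2-SVP in the gas phase. The blind forecast of 29.0 kcal/mol for the barrier in electronic energy above the separated molecules at ωB97M-V/def2-TZVP//B3LYP-D3(BJ)/def2-SVP in the gas phase was 5.8 kcal/mol too high.

The kinds of energy now follow one another, with the zero kept at the separated molecules. Zero-point energy gives a 23.8 kcal/mol barrier in electronic energy with zero-point energy above the separated molecules at ωB97M-V/def2-TZVP//B3LYP-D3(BJ)/def2-SVP in the gas phase. The enthalpy of activation is the enthalpy difference between the saddle point and the starting state, which takes in vibrational, rotational and translational energy along with the pressure-volume term. The next entry is a 23.4 kcal/mol barrier in enthalpy above the separated molecules at ωB97M-V/def2-TZVP//B3LYP-D3(BJ)/def2-SVP in the gas phase. Free energy then gives a 36.1 kcal/mol barrier in free energy (harmonic, 1 atm) above the separated molecules at ωB97M-V/def2-TZVP//B3LYP-D3(BJ)/def2-SVP in the gas phase. The treatment of the low modes leads to a 36.9 kcal/mol barrier in free energy (low modes after Grimme, 1 atm) above the separated molecules at ωB97M-V/def2-TZVP//B3LYP-D3(BJ)/def2-SVP in the gas phase. The other standard state appears in a 34.2 kcal/mol barrier in free energy (harmonic, 1 M) above the separated molecules at ωB97M-V/def2-TZVP//B3LYP-D3(BJ)/def2-SVP in the gas phase. With both choices made, the value is a 35.0 kcal/mol barrier in free energy (low modes after Grimme, 1 M) above the separated molecules at ωB97M-V/def2-TZVP//B3LYP-D3(BJ)/def2-SVP in the gas phase.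

The count can also start elsewhere, since the two partners form a complex at the reactant end of the path. From that minimum, the computed value is a 28.4 kcal/mol barrier in electronic energy above the complex of the two partners at ωB97M-V/def2-TZVP//B3LYP-D3(BJ)/def2-SVP in the gas phase. The same starting point in enthalpy gives a 27.4 kcal/mol barrier in enthalpy above the complex of the two partners at ωB97M-V/def2-TZVP//B3LYP-D3(BJ)/def2-SVP in the gas phase. Its free-energy counterpart is a 31.0 kcal/mol barrier in free energy (harmonic, 1 atm) above the complex of the two partners at ωB97M-V/def2-TZVP//B3LYP-D3(BJ)/def2-SVP in the gas phase. Counted from the complex of the two partners the barrier in electronic energy at B3LYP-D3(BJ)/def2-SVP in the gas phase is 7.5 kcal/mol higher than counted from the separated molecules. One caution: in a basis of this size each partner borrows the other's basis functions once the two are close, which lowers the complex and the transition state by a few kcal/mol against the separated molecules (basis-set superposition).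

The step ends at the bridged product `CC1=C[C@H]2C(=O)O[C@@H]1C=C2C(C)(C)C`. The path has a reaction energy in electronic energy between the minima at the two ends of the path at ωB97M-V/def2-TZVP//B3LYP-D3(BJ)/def2-SVP in the gas phase that comes to -36.2 kcal/mol. The same path has a reaction energy in electronic energy between the minima at the two ends of the path at B3LYP-D3(BJ)/def2-SVP in the gas phase that comes to -31.9 kcal/mol. The two sides have a reaction energy in electronic energy between the separate, relaxed molecules of the two sides at ωB97M-V/def2-TZVP//B3LYP-D3(BJ)/def2-SVP in the gas phase that comes to -41.5 kcal/mol. The blind forecast of -20.0 kcal/mol for the reaction energy in electronic energy between the separate, relaxed molecules of the two sides at ωB97M-V/def2-TZVP//B3LYP-D3(BJ)/def2-SVP in the gas phase was 21.5 kcal/mol too high.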